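How much does the barrier of this tetrazole's step depend on the kind of calculation we use?

Let us read the drawing before anything else: `Clc1ccccc1-[c:3]1[n:1][n:4][n:2](-c2ccccc2)[n:7]1>>Clc1ccccc1[C:3]#[N+:7][N-:2]c1ccccc1.[N:1]#[N:4]`. As drawn, from left to right, this step is a loss of dinitrogen from a 2,5-disubstituted tetrazole to a nitrile imine.

Begin with what sits on the atoms that react. C3 carries an aryl group, a benzene ring with a chlorine on the carbon next to the point of attachment. N2 carries a phenyl group. N1, N4 and N7 carry no substituent; each is a bare ring nitrogen.

The reactant is one molecule with three rings: the two benzene rings and, between them, a five-membered ring of one carbon and four nitrogens. Walk round that ring from C3 and you meet N1, then N4, then N2, then N7, and you are back at C3. The two substituted ring atoms, C3 and N2, are separated on one side by N7 alone and on the other by the pair N1 and N4.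

Two ring bonds break: C3-N1 and N2-N4. They are the two bonds that tie the pair N1 and N4 to the rest of the ring, and no bond forms between atoms that were apart in the reactant. N1 and N4 stay bonded to each other and leave as dinitrogen, with N1-N4 a triple bond. What remains is an open chain: the chlorinated aryl group on C3, then N7, then N2 with its phenyl group. In that chain C3-N7 is a triple bond, N7 bears a formal positive charge and N2 a formal negative charge.

The geometries come from B3LYP-D3(BJ)/def2-SVP; the barriers, electronic energies in the gas phase, count from the reactant at its lowest located minimum. -0.3 kcal/mol: by so much this step's barrier moves from B3LYP/def2-SVP, 36.6 kcal/mol, to B3LYP-D3(BJ)/def2-SVP, 36.3 kcal/mol. That move has a median of 0.0 kcal/mol in its class (125 steps computed alike) and runs from -0.5 kcal/mol to +0.2 kcal/mol in eight of ten: this step lies inside that span. Between B3LYP/def2-SVP and B3LYP-D3(BJ)/def2-SVP the class's median move is small, 0.0 kcal/mol: on a next step of this class computed alike it is the allowance that counts: 0.5 kcal/mol around the barrier at B3LYP/def2-SVP with the median added, as in eight of ten or more of these steps. Tried on this step: 36.6 kcal/mol expected, 36.3 kcal/mol found at B3LYP-D3(BJ)/def2-SVP: off by 0.3 kcal/mol, inside the allowance.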